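`C[SiH:5](C)[CH2:6]/[CH:3]=[CH:1]/C(=O)C(F)(F)F`

Silicon, Si5, carries two methyl groups and one hydrogen, and its fourth bond goes to C6, a methylene carbon with two hydrogens. C6 is joined to C3, and C3 is joined to C1 by a double bond, with C6 and the ketone group drawn trans across it. C3 and C1 each carry one hydrogen. C1 also holds the carbonyl carbon of a ketone, and the other side of that carbonyl bears a trifluoromethyl group. The starting material, `C[SiH:5](C)[CH2:6]/[CH:3]=[CH:1]/C(=O)C(F)(F)F`, is therefore a trifluoromethyl ketone with a three-carbon chain, C1, C3 and C6, and a dimethylsilyl group on the end of that chain away from the carbonyl.

Nothing is added and nothing is lost in this step, so starting material and product are isomers. The silicon moves from one end of the chain to the other. Si5-C1 forms as a new bond and Si5-C6 breaks. In the same step, C6-C3 rises to a double bond and C3-C1 drops to a single bond.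

The product is `C[SiH:5](C)[C@H:1](C(=O)C(F)(F)F)[CH:3]=[CH2:6]`. The two methyl groups and the hydrogen stay on Si5, which now sits on C1. C1 keeps its own hydrogen and the trifluoromethyl ketone group, and it is bonded to Si5 and C3 as well. With four different groups on it, C1 is a stereocentre in the product, and the drawing gives one hand of it. C3 and C6 now make up a vinyl group on C1, with C6 as its methylene end. The carbonyl oxygen and the three fluorines keep the bonds they started with.

As drawn, this reaction is a 1,3-silyl shift of an allylsilane; a card of that class is counted over 33 such reactions that we have computed ourselves, each with a path that joins its two ends; all of them start from an (E)- or (Z)-3-substituted allylsilane with three hydrogens on silicon, an (E)-3-substituted allyldimethylsilane, or an (E)-crotylsilane with two hydrogens and an aryl or tert-butyl group on silicon; this reaction, of which the same holds, is not among them. A barrier counts from the minimum at the reactant end of the path; all energies are electronic, at ωB97M-V/def2-TZVP//B3LYP-D3(BJ)/def2-SVP in the gas phase. Eight of ten barriers of the card lie between 45.4 kcal/mol and 49.9 kcal/mol; the median, 47.1 kcal/mol, is the estimate for this reaction. With each member left out in turn, the median of the others misses its barrier by 1.8 kcal/mol on the mean and comes within two kcal/mol for 76% of them. This reaction's barrier from the calculation itself is 39.0 kcal/mol. This barrier lies under the lower end of the span in which eight of ten of the card's barriers lie. The estimate is 8.1 kcal/mol too high; this miss is larger than the card's mean error, 1.8 kcal/mol. At the saddle point, Si5-C1 measures 2.29 Å to 2.40 Å in eight of ten of the card's reactions; the estimate, their median, is 2.36 Å, the calculated length 2.41 Å, 0.05 Å apart; Si5-C6 measures 2.33 Å to 2.49 Å in eight of ten of the card's reactions; the estimate, their median, is 2.37 Å, the calculated length 2.56 Å, 0.19 Å apart. As judged by how far its bonds have changed, the saddle point is central.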